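Start with what sits on the reacting atoms. In `[CH3:5][OH:9]` the carbon C5 carries three hydrogens, H5 among them, and the oxygen O9, and O9 carries H9. In `C[C@H]([CH:8]=[O:1])C(F)F` the aldehyde carbon C8 carries one hydrogen and is double-bonded to O1. Next to C8 stands a carbon with a methyl group and a difluoromethyl group on it, and that carbon takes no part in the bond changes as drawn. The whole step is `[CH3:5][OH:9].C[C@@H](C(F)F)[CH:8]=[O:1]>>[CH2:5]=[O:9].C[C@@H](C(F)F)[CH2:8][OH:1]`. H5 moves from C5 to C8, and H9 moves from O9 to O1. So H5-C5 and O9-H9 break, and H5-C8 and H9-O1 form. On the right, C8-O1 drops to a single bond and C5-O9 rises to a double bond. The step drawn here, read from left to right, is an uncatalysed transfer of two hydrogens from an alcohol to a carbonyl group.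

The forecaster reasoned that the double transfer would be costly, since nothing would activate either partner. It reasoned that the exchange would run uphill, since the carbonyl formed on the right would be the simplest and least stabilised aldehyde. An uphill step should put the transition state late, with H5-C8 largely made. The forecaster expected the light H9 to run ahead of H5, so the path should split into a proton stage and a hydride stage. The forecaster thought that H5-C5 would change before H5-C8 gained real strength.

Now to the calculation: here the level is B3LYP-D3(BJ)/def2-SVP in the gas phase, energies are told in electronic energy and a barrier is measured from the complex of the two partners, save where something else is named. Charges are IAO charges and bond orders are Wiberg bond orders in the IAO basis. Follow H5 and H9 along the path: at 5% of the stretch of the path in which the bonds change, the electronic energy at B3LYP-D3(BJ)/def2-SVP in the gas phase is 14.0 kcal/mol above the complex of the two partners, with H5-C8 at 1.87 Å (bond order 0.06), H9-O1 at 1.62 Å (0.11), H5-C5 at 1.11 Å (0.89), O9-H9 at 0.98 Å (0.77).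

Where does the transition state lie? 48% of the stretch of the path in which the bonds change lies before the transition state.

How high does the climb go? The calculation gives a 36.1 kcal/mol barrier above the complex of the two partners, in electronic energy at ωB97M-V/def2-TZVP//B3LYP-D3(BJ)/def2-SVP in the gas phase. The path itself has a 31.7 kcal/mol barrier above the complex of the two partners, in electronic energy at B3LYP-D3(BJ)/def2-SVP in the gas phase. The blind forecast of 40.0 kcal/mol for the barrier in electronic energy above the complex of the two partners at B3LYP-D3(BJ)/def2-SVP in the gas phase proved 8.3 kcal/mol too high.

How do the four changing bonds stand at the top? At 48% of the stretch of the path in which the bonds change, the electronic energy at B3LYP-D3(BJ)/def2-SVP in the gas phase is 31.7 kcal/mol above the complex of the two partners, with H5-C8 at 1.34 Å (bond order 0.46), H9-O1 at 1.19 Å (0.44), H5-C5 at 1.34 Å (0.47), O9-H9 at 1.19 Å (0.44). The blind forecast that the transition state would be late does not hold: early or late is judged here by the bond orders: on average the four forming and breaking bonds have come 50% of their way at the transition state (early under 40%, late over 60%), which makes it central; the place on the way, in per cent of the stretch, is a second measure.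

Do they change together or one after the other? H5-C8, H9-O1, H5-C5 and O9-H9 are about equally far along at the transition state. The blind forecast that H5-C5 would change before H5-C8 along the path stays open: the calculation does not settle it. As for the shape of the path, the forecast that the path would run in two stages does not hold: the path has a single stage.

Next come H5-C8 and H9-O1: at 77% of the stretch of the path in which the bonds change, the electronic energy at B3LYP-D3(BJ)/def2-SVP in the gas phase is 18.0 kcal/mol above the complex of the two partners, with H5-C8 at 1.12 Å (bond order 0.84), H9-O1 at 0.98 Å (0.74), H5-C5 at 1.73 Å (0.10), O9-H9 at 1.54 Å (0.13). At 77% of that stretch the path is not yet at its end: the energy there lies 13.1 kcal/mol above the minimum at the product end of the path. The step shows a 4.9 kcal/mol reaction energy between the minima at the two ends of the path, in electronic energy at B3LYP-D3(BJ)/def2-SVP in the gas phase.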